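`N[C:9]1=[N:8][N:5]=[N:3]C1`

Let us start with the bonds. C9-N3 forms, and that is the only new bond. In the reactant `N[C:9]1=[N:8][N:5]=[N:3]C1`, C9 carries the amino group and is doubly bonded to N8; N8 is singly bonded to N5, N5 is doubly bonded to N3, and N3 is tied back to C9 through the methylene carbon. So we have a five-membered ring with two double bonds. In the product `N[C:9]12C[N:3]1[N:5]=[N:8]2`, the C9-N8 bond drops to a single bond. The N5-N8 bond rises to a double bond. The N5-N3 bond drops to a single bond. With N3 now attached to C9, the old ring is split into two fused small rings that share this new bond: one holds C9, the methylene carbon and N3, the other holds C9, N3, N5 and N8. At the saddle point the reacting atoms C9 and N3 form a ring of three atoms with the bridging carbon.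

Now the questions we want on the board. How high is the climb to that saddle point? How high does the bicyclic product lie above the monocycle? And how does each answer move when the same structures are handed to another level?

We need a convention for what comes next: unless something else is named, an energy here is an electronic energy at B3LYP-D3(BJ)/def2-SVP in the gas phase, and a barrier is counted from the minimum at the reactant end of the path.

For the climb at the level that found the geometries, the calculation gives a 67.5 kcal/mol barrier in electronic energy above the minimum at the reactant end of the path at B3LYP-D3(BJ)/def2-SVP in the gas phase. For the product end of the path it gives a 59.8 kcal/mol reaction energy in electronic energy between the minima at the two ends of the path at B3LYP-D3(BJ)/def2-SVP in the gas phase.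

We now take away the correction term and keep everything else. The calculation then gives a 67.1 kcal/mol barrier in electronic energy above the minimum at the reactant end of the path at B3LYP/def2-SVP//B3LYP-D3(BJ)/def2-SVP in the gas phase, and going from B3LYP-D3(BJ)/def2-SVP to B3LYP/def2-SVP//B3LYP-D3(BJ)/def2-SVP, in electronic energy in the gas phase, moves the barrier, counted from the minimum at the reactant end of the path, by 0.3 kcal/mol, which counts as about the same. Its product end comes out as a 59.4 kcal/mol reaction energy in electronic energy between the minima at the two ends of the path at B3LYP/def2-SVP//B3LYP-D3(BJ)/def2-SVP in the gas phase.

Next on the board is the second name, which also brings the other basis set. Here the calculation gives a 66.4 kcal/mol barrier in electronic energy above the minimum at the reactant end of the path at M06-2X/def2-TZVP//B3LYP-D3(BJ)/def2-SVP in the gas phase. Against our starting level, going from B3LYP-D3(BJ)/def2-SVP to M06-2X/def2-TZVP//B3LYP-D3(BJ)/def2-SVP, in electronic energy in the gas phase, lowers the barrier, counted from the minimum at the reactant end of the path, by 1.1 kcal/mol. Between the two minima it gives a 54.7 kcal/mol reaction energy in electronic energy between the minima at the two ends of the path at M06-2X/def2-TZVP//B3LYP-D3(BJ)/def2-SVP in the gas phase.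

One name is left, with that same basis set. For the two minima the calculation gives a 54.8 kcal/mol reaction energy in electronic energy between the minima at the two ends of the path at ωB97M-V/def2-TZVP//B3LYP-D3(BJ)/def2-SVP in the gas phase. For the climb it gives a 65.5 kcal/mol barrier in electronic energy above the minimum at the reactant end of the path at ωB97M-V/def2-TZVP//B3LYP-D3(BJ)/def2-SVP in the gas phase. As for the move, going from B3LYP-D3(BJ)/def2-SVP to ωB97M-V/def2-TZVP//B3LYP-D3(BJ)/def2-SVP, in electronic energy in the gas phase, lowers the barrier, counted from the minimum at the reactant end of the path, by 2.0 kcal/mol.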